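Student: When `CC(N)=O` and `C=CNN` join into `C=CO[C@@](C)(N)NN`, which bonds change, and what does the saddle point look like?

Tutor: Begin with the groups, using the labelled reaction `C[C:2](N)=[O:7].C=[CH:3][NH:8]N>>C=[CH:3][O:7][C@@:2](C)(N)[NH:8]N`. C2 is the carbonyl carbon of the amide, and it bears a methyl group, an amino group and the oxygen O7. C3 is the inner carbon of a vinyl group, with a terminal methylene on one side and the nitrogen N8 on the other. N8 carries one hydrogen and a further amino nitrogen.

Now set reactants and product side by side. C2-N8 forms. O7-C3 forms. N8-C3 breaks. C2-O7 drops to a single bond. In the product C2 has four single bonds, to the methyl group, the amino group, O7 and N8, and the vinyl group sits on oxygen. The four reacting atoms C2, O7, C3 and N8 make up a ring of four atoms at the transition state.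

What would somebody guess from the drawings alone? A forecaster who saw only the structures reasoned that handing a trigonal carbon from nitrogen to oxygen in a four-membered array should give poor orbital overlap. It thought that the amide would give up its stabilisation, and that the amino group on C2 would make this carbon a poorer target for N8. The forecaster argued that the terminal methylene would strengthen the bond that has to break. The forecaster concluded that the barrier should be very high. The forecaster also judged the step to cost energy, so it expected a transition state like the product. The new bond from oxygen to the vinyl carbon was expected to be comparatively well formed, and the old bond from nitrogen to that carbon was expected to be stretched well beyond its normal length.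

Now the geometry. At the saddle point the calculation gives lengths of 1.56 Å for C2-N8 and 1.71 Å for O7-C3 and 1.67 Å for N8-C3 at the transition state. For the forming bond to oxygen, the forecast of 1.85 Å for O7-C3 came out 0.14 Å too long, which counts as a hit. For the breaking bond, the forecast of 2.00 Å for N8-C3 came out 0.33 Å too long.

How far has each bond come? A word on the measure: bond orders are Wiberg bond orders in the IAO basis and charges are IAO charges, at B3LYP-D3(BJ)/def2-SVP on the data set's geometries. The calculation gives C2-N8 with a bond order of 0.81 at the transition state, and C2-O7 with a bond order of 1.05. On the two bonds at the vinyl carbon, O7-C3 has made 54% of its change in bond order, and N8-C3 has made 42% of its change in bond order. On the comparison of these two, the blind forecast that O7-C3 would be further along than N8-C3 at the transition state has the numbers leaning in its favour: the changes in bond order put O7-C3 ahead, though the lead is not wide enough on every measure for a firm call. For the two bonds of nitrogen the calculation is definite: at the transition state, C2-N8 is further along than N8-C3. As to where the saddle point stands between the two sides, the transition state is central.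

Only now the energies. By convention, energies are given in electronic energy at B3LYP-D3/TZVP in the gas phase, unless something else is named, and a barrier is counted from the separate reactants, each as the data set optimised it on its own. The energies are the RGD1 data set's own, at B3LYP-D3/TZVP; the set assigned the saddle point to this reaction with a trained classifier and reports no path followed from it at a DFT level; bond orders and charges are ours, at B3LYP-D3(BJ)/def2-SVP on the data set's geometries. For the forward direction the calculation gives a 59.3 kcal/mol barrier in electronic energy at B3LYP-D3/TZVP in the gas phase (above the separate reactants, each as the data set optimised it on its own). On the height, the blind forecast of 50.0 kcal/mol for the barrier in electronic energy at B3LYP-D3/TZVP in the gas phase (above the separate reactants, each as the data set optimised it on its own) came out 9.3 kcal/mol too low. Comparing the two sides, the calculation gives a reaction energy of 10.3 kcal/mol in electronic energy at B3LYP-D3/TZVP in the gas phase (between the molecules of the two sides, each as the data set optimised it on its own). For the way back it gives a reverse barrier of 49.0 kcal/mol in electronic energy at B3LYP-D3/TZVP in the gas phase (above the product as the data set optimised it on its own).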